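`[CH2:3]=[CH:8][CH:6]=[CH2:1].O=C1C=CC(=O)[CH:5]=[C:7]1Cl`

Two bonds have to be made: C3-C7 forms and C1-C5 forms, and no bond has to be broken outright. The diene `[CH2:3]=[CH:8][CH:6]=[CH2:1]` offers its methylene ends C3 and C1. The second molecule, `O=C1C=CC(=O)[C:7](Cl)=[CH:5]1`, offers C7, which bears the chlorine, and its neighbour C5, which bears a hydrogen. In the drawn structures C3-C8 drops to a single bond, C6-C1 drops to a single bond and C7-C5 drops to a single bond, while C8-C6 rises to a double bond. The result is `O=C1C=CC(=O)[C@:7]2(Cl)[CH2:3][CH:8]=[CH:6][CH2:1][C@H:5]12`, with C5 and C7 shared between the old ring and a new one. At the saddle point the reacting atoms form a ring of six atoms, and the approach is endo.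

What has to be fixed before any energy is quoted? A convention: the level is B3LYP-D3(BJ)/def2-SVP in the gas phase and the energies are given in electronic energy, unless something else is named; a barrier is counted from the separated molecules. The saddle point and the minima on both sides were optimised there, and every other level is a single point on those structures.

How much does the barrier depend on the level that evaluates it? Take the geometry's own method with another basis set: in electronic energy in the gas phase, the change from B3LYP-D3(BJ)/def2-SVP to B3LYP-D3(BJ)/def2-TZVP//B3LYP-D3(BJ)/def2-SVP raises the barrier, counted from the separated molecules, by 4.1 kcal/mol. Next come two levels that share one name and differ in basis set. For the one, in electronic energy in the gas phase, the change from B3LYP-D3(BJ)/def2-SVP to M06-2X/6-31G(d)//B3LYP-D3(BJ)/def2-SVP raises the barrier, counted from the separated molecules, by 2.2 kcal/mol. For the other, in electronic energy in the gas phase, the change from B3LYP-D3(BJ)/def2-SVP to M06-2X/def2-TZVP//B3LYP-D3(BJ)/def2-SVP raises the barrier, counted from the separated molecules, by 5.8 kcal/mol. What of a level that keeps the basis set of the geometry? Here in electronic energy in the gas phase, the change from B3LYP-D3(BJ)/def2-SVP to PBE0-D3(BJ)/def2-SVP//B3LYP-D3(BJ)/def2-SVP lowers the barrier, counted from the separated molecules, by 2.5 kcal/mol. One level remains, and in electronic energy in the gas phase, the change from B3LYP-D3(BJ)/def2-SVP to ωB97X-D/def2-TZVP//B3LYP-D3(BJ)/def2-SVP raises the barrier, counted from the separated molecules, by 8.3 kcal/mol.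

Which absolute heights stand behind these shifts? With the levels named one by one, the barrier in electronic energy above the separated molecules in the gas phase, always with the saddle point and the minima on both sides as optimised at B3LYP-D3(BJ)/def2-SVP, comes to 7.7 kcal/mol at B3LYP-D3(BJ)/def2-SVP, 11.8 kcal/mol at B3LYP-D3(BJ)/def2-TZVP, 10.0 kcal/mol at M06-2X/6-31G(d), 13.5 kcal/mol at M06-2X/def2-TZVP, 5.2 kcal/mol at PBE0-D3(BJ)/def2-SVP and 16.0 kcal/mol at ωB97X-D/def2-TZVP.

And what does the step release once both new bonds are closed? The optimised structures yield a -44.6 kcal/mol reaction energy in electronic energy between the separate, relaxed molecules of the two sides at B3LYP-D3(BJ)/def2-SVP in the gas phase. The single point in the other basis set has a -35.7 kcal/mol reaction energy in electronic energy between the separate, relaxed molecules of the two sides at B3LYP-D3(BJ)/def2-TZVP//B3LYP-D3(BJ)/def2-SVP in the gas phase. Then come a -49.5 kcal/mol reaction energy in electronic energy between the separate, relaxed molecules of the two sides at M06-2X/6-31G(d)//B3LYP-D3(BJ)/def2-SVP in the gas phase and a -43.0 kcal/mol reaction energy in electronic energy between the separate, relaxed molecules of the two sides at M06-2X/def2-TZVP//B3LYP-D3(BJ)/def2-SVP in the gas phase. The remaining two levels bring a -54.7 kcal/mol reaction energy in electronic energy between the separate, relaxed molecules of the two sides at PBE0-D3(BJ)/def2-SVP//B3LYP-D3(BJ)/def2-SVP in the gas phase and a -43.6 kcal/mol reaction energy in electronic energy between the separate, relaxed molecules of the two sides at ωB97X-D/def2-TZVP//B3LYP-D3(BJ)/def2-SVP in the gas phase.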